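Which changes first along `c1ccc([C:9]2=[CH:8]CCC[C@H:5]2[N:2]=[N+:1]=[N-:6])nc1>>c1ccc([C:9]2=[CH:5]CCC[C@@H:8]2[N:6]=[N+:1]=[N-:2])nc1`, the carbon-nitrogen bond that breaks or the one that forms? As drawn, from left to right, this step is a [3,3]-sigmatropic shift of an allylic azide (Winstein rearrangement). The two sides of this step are mirror images of one molecule, which a drawing without stereo marks does not show: the step is degenerate.

Let us read the drawing slowly, with the board in front of us. We see a six-membered carbon ring with a pyridine ring attached to it. C5 carries the azide group through N2. C9 carries the pyridine ring and is double-bonded to C8. The three nitrogens form a chain with N1 at its centre, and N6 is its free end.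

Which bonds have to change? N6-C8 forms and N2-C5 breaks. In the same step, C9-C8 drops to a single bond and C5-C9 rises to a double bond. What we cannot read off the drawing is how these changes are spaced along the path, and that is what we want to pin down.

We start with the geometry of the transition state. How long are the two carbon-nitrogen contacts there, and does one of them stand apart from the other? N6-C8 at the transition state, 2.18 Å, and N2-C5, 2.17 Å, are about the same. For scale, we set beside these N2-C5 at 1.49 Å at the reactant end of the path and N6-C8 at 1.49 Å at the product end of the path.

Next come the bond orders: the bond orders are of Wiberg's kind, in the IAO basis and the charges are IAO charges, at B3LYP-D3(BJ)/def2-SVP. How far has each carbon-nitrogen bond come? The transition state has an N6-C8 bond order of 0.31 at the transition state and an N2-C5 bond order of 0.32. N6-C8 stands at 33% of its change in bond order, while N2-C5 stands at 66% of its change in bond order. At the transition state, N2-C5 is further along than N6-C8. As for the sequence, along the path N2-C5 changes before N6-C8. We also note a synchronicity of 0.67 at the transition state.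

What about the other atoms of the six-atom chain? The carbon framework shows a C5-C9 bond order of 1.38 at the transition state and a C9-C8 bond order of 1.41. The azide chain shows an N6-N1 bond order of 1.90 and an N1-N2 bond order of 1.91.

Where does the charge go on the two atoms that meet? We begin with N6 with a charge of -0.21 e at the reactant end of the path and reach N6 with a charge of -0.34 e at the transition state. On the carbon side we begin with C8 with a charge of -0.12 e at the reactant end of the path and reach C8 with a charge of -0.03 e at the transition state.

Where on the way from reactant to product does this point lie, and is anything waiting along the path? The two forming and breaking bonds have made 50% of their change in bond order on average, and the transition state is central. The path runs in one stage.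

Now we can ask about the height of the climb. The level is ωB97X-D/def2-TZVP//B3LYP-D3(BJ)/def2-SVP in the gas phase and the energies are given in electronic energy, unless something else is named; a barrier is counted from the minimum at the reactant end of the path. The calculation gives a 28.2 kcal/mol barrier in electronic energy above the minimum at the reactant end of the path at ωB97X-D/def2-TZVP//B3LYP-D3(BJ)/def2-SVP in the gas phase. And where does the step end? It closes with a -0.1 kcal/mol reaction energy in electronic energy between the minima at the two ends of the path at ωB97X-D/def2-TZVP//B3LYP-D3(BJ)/def2-SVP in the gas phase.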